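In `C[Si:8](C)(C)[CH2:1][C:6](=[O:5])C1CC1` a trimethylsilyl group sits on the methylene carbon C1, and C1 is bonded to the carbonyl carbon C6, which also carries a cyclopropyl ring and the oxygen O5. In the product `[CH2:1]=[C:6]([O:5][Si:8](C)(C)C)C1CC1` the same silyl group is found on O5, and C1 has become a terminal methylene end. The labelled equation `C[Si:8](C)(C)[CH2:1][C:6](C1CC1)=[O:5]>>C[Si:8](C)(C)[O:5][C:6](C1CC1)=[CH2:1]` makes the bookkeeping plain. Si8-O5 forms. Si8-C1 breaks. C1-C6 rises to a double bond, and C6-O5 drops to a single bond. Only one molecule takes part, so silicon migrates from carbon to oxygen within a single framework, and the three methyl groups on silicon and the cyclopropyl ring are drawn unchanged on both sides.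

How high is the saddle point of this migration, and what does the answer depend on once a kind of energy and a starting point have to be named? A convention comes before any number: what follows is electronic energy at ωB97M-V/def2-TZVP on geometries from B3LYP-D3(BJ)/def2-SVP in the gas phase wherever nothing else is named, with each barrier counted from the reactant at its lowest located minimum. Under that convention the calculation finds a 30.6 kcal/mol barrier in electronic energy above the reactant at its lowest located minimum at ωB97M-V/def2-TZVP//B3LYP-D3(BJ)/def2-SVP in the gas phase.

What happens to this quantity as the vibrational and thermal terms are brought in one after another? With the zero-point term included the step has a 29.7 kcal/mol barrier in electronic energy with zero-point energy above the reactant at its lowest located minimum at ωB97M-V/def2-TZVP//B3LYP-D3(BJ)/def2-SVP in the gas phase. For the thermal step that comes next, going from electronic energy to enthalpy at B3LYP-D3(BJ)/def2-SVP in the gas phase lowers the barrier, counted from the reactant at its lowest located minimum, by 1.3 kcal/mol, and the computed result is a 29.3 kcal/mol barrier in enthalpy above the reactant at its lowest located minimum at ωB97M-V/def2-TZVP//B3LYP-D3(BJ)/def2-SVP in the gas phase. What, then, is the quantity that a rate depends on? The free energy of activation is the difference in free energy between the saddle point and the chosen starting point, and it enters the rate expression of transition state theory. In the harmonic treatment the migration shows a 30.8 kcal/mol barrier in free energy (harmonic, 1 atm) above the reactant at its lowest located minimum at ωB97M-V/def2-TZVP//B3LYP-D3(BJ)/def2-SVP in the gas phase. How are the softest vibrations to be handled? With the alternative treatment the saddle point stands at a 30.4 kcal/mol barrier in free energy (low modes after Grimme, 1 atm) above the reactant at its lowest located minimum at ωB97M-V/def2-TZVP//B3LYP-D3(BJ)/def2-SVP in the gas phase.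

Which standard state is meant? With the other standard state and the harmonic treatment the migration has a 30.8 kcal/mol barrier in free energy (harmonic, 1 M) above the reactant at its lowest located minimum at ωB97M-V/def2-TZVP//B3LYP-D3(BJ)/def2-SVP in the gas phase.

Where does the climb begin? The path that leads away from the saddle point ends in a minimum of its own. The optimised structures yield a 30.7 kcal/mol barrier in electronic energy above the minimum at the reactant end of the path at ωB97M-V/def2-TZVP//B3LYP-D3(BJ)/def2-SVP in the gas phase.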